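Question: how high is the barrier of the cycloaddition `FC(F)(F)[C:1]([CH:6]=[CH2:4])=[CH2:2].O=C1OC[CH:8]=[CH:7]1>>O=C1OC[C@@H:8]2[CH2:2][C:1](C(F)(F)F)=[CH:6][CH2:4][C@H:7]12` at each of three levels of theory, when the structures are kept as the first of these levels optimised them?

Answer. At the saddle point the reacting atoms C1, C2, C8, C7, C4 and C6 form a ring of six atoms, and its shape is exo. The diene `[CH2:4]=[CH:6][C:1](=[CH2:2])C(F)(F)F` carries the trifluoromethyl group on C1. Its two methylene ends are C2 and C4. The partner `O=C1[CH:7]=[CH:8]CO1` is a lactone with a ring of five atoms, and its carbon-carbon double bond lies between C7 and C8, with C7 next to the carbonyl carbon. Two bonds form: C4-C7 is a new bond and C2-C8 is a new bond. C4-C6 drops to a single bond, C1-C2 drops to a single bond and C7-C8 drops to a single bond. C6-C1 rises to a double bond. The product `O=C1OC[C@@H:8]2[CH2:2][C:1](C(F)(F)F)=[CH:6][CH2:4][C@H:7]12` then holds a new carbocycle joined to the lactone along C7-C8, with the trifluoromethyl group still on C1.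

The saddle point and the minima on both sides were optimised at B3LYP-D3(BJ)/def2-SVP; every other level enters as an energy evaluation on those structures. What does the climb from the two separate molecules to the saddle point cost at each level? By how much does each of the other two levels differ from the geometry's own? What does the reaction energy come to at each?

The convention comes before any number: the level is B3LYP-D3(BJ)/def2-SVP in the gas phase and the energies are given in electronic energy, unless something else is named; a barrier is counted from the separated molecules.

For the climb itself, keeping the structures of the saddle point and of the minima on both sides as B3LYP-D3(BJ)/def2-SVP gave them, the barrier in electronic energy above the separated molecules in the gas phase is 12.3 kcal/mol at B3LYP-D3(BJ)/def2-SVP, 16.1 kcal/mol at B3LYP-D3(BJ)/def2-TZVP and 16.3 kcal/mol at ωB97X-D/def2-SVP.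

Now the reaction energies, in the same order of levels. At the geometry's own level the cycloaddition has a reaction energy of -47.5 kcal/mol in electronic energy between the separate, relaxed molecules of the two sides at B3LYP-D3(BJ)/def2-SVP in the gas phase. With the second basis set the calculation finds a reaction energy of -38.9 kcal/mol in electronic energy between the separate, relaxed molecules of the two sides at B3LYP-D3(BJ)/def2-TZVP//B3LYP-D3(BJ)/def2-SVP in the gas phase. The third level yields a reaction energy of -55.4 kcal/mol in electronic energy between the separate, relaxed molecules of the two sides at ωB97X-D/def2-SVP//B3LYP-D3(BJ)/def2-SVP in the gas phase.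

There remain the shifts of the barrier against the geometry's own level. For the second basis set, in electronic energy in the gas phase, the change from B3LYP-D3(BJ)/def2-SVP to B3LYP-D3(BJ)/def2-TZVP//B3LYP-D3(BJ)/def2-SVP raises the barrier, counted from the separated molecules, by 3.8 kcal/mol. For the third level, in electronic energy in the gas phase, the change from B3LYP-D3(BJ)/def2-SVP to ωB97X-D/def2-SVP//B3LYP-D3(BJ)/def2-SVP raises the barrier, counted from the separated molecules, by 4.0 kcal/mol.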